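Question: which bonds have to break and which change their order, between which labelled atoms, in `CCOC(=O)[C:5]1=[CH:9][CH2:1][C:2](=[O:3])[C@H:7]1C>>CCOC(=O)/[C:5]([CH:9]=[CH2:1])=[CH:7]/C.[C-:2]#[O+:3]`? As drawn, from left to right, this step is a cheletropic loss of carbon monoxide from a cyclic ketone to a diene. C1-C2 and C7-C2 break, and no bond forms between two atoms that are unbonded in the reactant. The reactant `CCOC(=O)[C:5]1=[CH:9][CH2:1][C:2](=[O:3])[C@H:7]1C` is a five-membered ring of C5, C9, C1, C2 and C7. C2 is the ketone carbon, double-bonded to O3, and it is joined to the methylene carbon C1 and to C7. C7 is a stereocentre carrying one hydrogen and a methyl group. C5 carries the ethyl ester group and is double-bonded to C9, which carries one hydrogen. On the product side, C1-C9 rises to a double bond, C5-C7 rises to a double bond, and C9-C5 drops to a single bond. In the diene `[CH2:1]=[CH:9]/[C:5](=[CH:7]\C)C(=O)OCC`, C1 is a terminal methylene carbon and C7 is no stereocentre. C2 and O3 make up carbon monoxide `[C-:2]#[O+:3]`, with C2-O3 drawn as a triple bond, a formal negative charge on C2 and a formal positive charge on O3. Every barrier here is an electronic energy at B3LYP-D3(BJ)/def2-SVP; a solvent model enters by single points alone, on the geometries optimised in the gas phase; the zero of every barrier is the reactant at its lowest located minimum. This step's barrier stands at 54.2 kcal/mol in the gas phase and at 55.3 kcal/mol in a conductor-like polarizable continuum model of toluene; that makes a shift of +1.1 kcal/mol. Taking the 453 counted steps of the class together, the shift of the barrier has +1.1 kcal/mol as its median and +0.6 kcal/mol to +1.4 kcal/mol as the span of eight in ten; this step, itself counted, lies within that span. Turning to a further step of this class, the class's rule gives that step's barrier in the conductor-like model of toluene as the one in the gas phase plus 1.1 kcal/mol, in most cases within 0.5 kcal/mol, the span's greatest distance from the median; the margin speaks of the shift alone and leaves open whether the continuum model is right. Put to this step, the rule gives 54.2 kcal/mol plus 1.1 kcal/mol, or 55.3 kcal/mol: to the tenth the barrier computed in the conductor-like model of toluene; with nothing added the gap would be 1.1 kcal/mol.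

How often such an estimate holds was counted on some computed cases of the class; for further cases it may hold less often.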